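Which bonds have to be made and broken on the way through `Brc1ccc([C@@H:9]([CH:8]=[CH2:7])[O:1][C:6]#[N:3])cc1>>Brc1ccc(/[CH:9]=[CH:8]/[CH2:7][N:3]=[C:6]=[O:1])cc1`? As drawn, from left to right, this step is a [3,3]-sigmatropic rearrangement of an allylic cyanate or thiocyanate to an isocyanate or isothiocyanate. One bond is made and one is lost: N3-C7 forms and O1-C9 breaks. Four further bonds keep their atoms and change in order alone: C6-O1, N3-C6, C9-C8 and C8-C7.

What does the reactant carry at these atoms? In `Brc1ccc([C@@H:9]([CH:8]=[CH2:7])[O:1][C:6]#[N:3])cc1`, C9 is a stereocentre. It bears one hydrogen, a benzene ring with bromine para to C9, the oxygen O1 and the vinyl group made of C8 and C7. C8 holds one hydrogen, and C7 is a methylene end, doubly bonded to C8. O1 links C9 to C6, and C6 is triple-bonded to N3, the terminal nitrogen of the cyano group.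

How are the reacting atoms connected? Read along the bonds, they make an open chain of six atoms: N3, C6, O1, C9, C8, C7. Its two ends are N3 and C7, the pair of the new bond. At the saddle point the reacting atoms form a ring of six atoms. The benzene ring and its bromine lie outside that set and are drawn unchanged on both sides.

What is new in the product? The product `[O:1]=[C:6]=[N:3][CH2:7]/[CH:8]=[CH:9]/c1ccc(Br)cc1` carries an isocyanate group on C7. N3-C7 is its new bond, N3-C6 is drawn as a double bond where the reactant has a triple bond, and C6-O1 rises to a double bond. C9-C8 rises to a double bond and C8-C7 drops to a single bond. C7 is now a methylene group between C8 and N3. C9 bears its hydrogen and the benzene ring, and the ring and C7 are drawn trans across the C9-C8 double bond. The stereocentre of the reactant is absent from the product.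

Barriers from the reactant at its lowest located minimum, in electronic energy, in the gas phase, on geometries optimised at B3LYP-D3(BJ)/def2-SVP. 16.3 kcal/mol at M06-2X/def2-TZVP, 14.7 kcal/mol at ωB97M-V/def2-TZVP: this step's barrier moves by -1.6 kcal/mol between the two. Eight of ten of the 165 steps of its class computed alike show a move between -2.8 kcal/mol and -1.1 kcal/mol, with a median of -2.2 kcal/mol: this step lies inside that span. In eight of ten or more of these steps the class's median, added to the barrier at M06-2X/def2-TZVP, gave the barrier at ωB97M-V/def2-TZVP to within 1.1 kcal/mol: on a next step of the class computed alike allow for that much. Held against this step: the sum, 14.1 kcal/mol, lies 0.6 kcal/mol from the barrier at ωB97M-V/def2-TZVP, 14.7 kcal/mol: inside the allowance.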